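Reading the drawing first: `CCOC(=O)C[C:5](C)([CH3:1])[O:9][C:8](SC)=[S:2]>>CCOC(=O)C[C:5](C)=[CH2:1].CS[C:8](=[O:9])[SH:2]`. C5 is a tertiary carbon. It carries two methyl groups, one of which is C1, plus a methylene that leads on to the ethyl ester group. O9 links C5 to C8, and C8 also bears the methylthio group and the thione sulfur S2. The new bond is H1-S2, while H1-C1 and C5-O9 break. C1-C5 and O9-C8 each rise to a double bond, and C8-S2 drops to a single bond. At the transition state the reacting atoms form a ring of six atoms. The step drawn here, read from left to right, is a Chugaev elimination.

The forecaster pictured one concerted motion through a single transition state. The forecaster reasoned that a tertiary C5 should have a weaker C5-O9 bond and a well-stabilised alkene carbon. The forecaster judged that H1 on a plain methyl group would get no help from the ester. The forecaster reasoned that the methylthio group would make S2 a better nucleophile. The forecaster expected a six-centre path to cost less than a four-centre one. For the overall balance, the forecaster reasoned that the new carbonyl should roughly pay for the bonds lost and leave the step slightly downhill.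

On to energies. Energies are given in electronic energy at ωB97M-V/def2-TZVP//B3LYP-D3(BJ)/def2-SVP in the gas phase and a barrier is counted from the reactant at its lowest located minimum, unless something else is named. The saddle point stands at a barrier of 32.1 kcal/mol at ωB97M-V/def2-TZVP//B3LYP-D3(BJ)/def2-SVP in the gas phase, in electronic energy, above the reactant at its lowest located minimum. The blind forecast of 33.0 kcal/mol for the barrier in electronic energy above the reactant at its lowest located minimum at ωB97M-V/def2-TZVP//B3LYP-D3(BJ)/def2-SVP in the gas phase was 0.9 kcal/mol too high, which counts as a hit.

Now through the kinds of energy, one at a time. Zero-point energy comes first, with a barrier of 28.4 kcal/mol at ωB97M-V/def2-TZVP//B3LYP-D3(BJ)/def2-SVP in the gas phase, in electronic energy with zero-point energy, above the reactant at its lowest located minimum. The enthalpy of activation is the enthalpy difference between saddle point and reactant: electronic energy plus zero-point energy, thermal energy and the pressure-volume term. That kind of energy shows a barrier of 28.5 kcal/mol at ωB97M-V/def2-TZVP//B3LYP-D3(BJ)/def2-SVP in the gas phase, in enthalpy, above the reactant at its lowest located minimum. Free energy enters next, with a barrier of 28.9 kcal/mol at ωB97M-V/def2-TZVP//B3LYP-D3(BJ)/def2-SVP in the gas phase, in free energy (harmonic, 1 atm), above the reactant at its lowest located minimum. Treating the low modes after Grimme brings a barrier of 28.5 kcal/mol at ωB97M-V/def2-TZVP//B3LYP-D3(BJ)/def2-SVP in the gas phase, in free energy (low modes after Grimme, 1 atm), above the reactant at its lowest located minimum. The final switch is the standard state, which gives a barrier of 28.9 kcal/mol at ωB97M-V/def2-TZVP//B3LYP-D3(BJ)/def2-SVP in the gas phase, in free energy (harmonic, 1 M), above the reactant at its lowest located minimum and a barrier of 28.5 kcal/mol at ωB97M-V/def2-TZVP//B3LYP-D3(BJ)/def2-SVP in the gas phase, in free energy (low modes after Grimme, 1 M), above the reactant at its lowest located minimum.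

From where does the count start? So far every count began at the reactant at its lowest located minimum. The minimum at the reactant end of the path is a second starting point, with a barrier of 28.1 kcal/mol at ωB97M-V/def2-TZVP//B3LYP-D3(BJ)/def2-SVP in the gas phase, in electronic energy, above the minimum at the reactant end of the path.

Last, where the step leads. The path ends with a 2.2 kcal/mol reaction energy at ωB97M-V/def2-TZVP//B3LYP-D3(BJ)/def2-SVP in the gas phase, in electronic energy, between the minima at the two ends of the path. The same path shows a 1.8 kcal/mol reaction energy at B3LYP-D3(BJ)/def2-SVP in the gas phase, in electronic energy, between the minima at the two ends of the path. The step shows an 11.8 kcal/mol reaction energy at ωB97M-V/def2-TZVP//B3LYP-D3(BJ)/def2-SVP in the gas phase, in electronic energy, between the separate, relaxed molecules of the two sides. The blind forecast of -3.0 kcal/mol for the reaction energy in electronic energy between the separate, relaxed molecules of the two sides at ωB97M-V/def2-TZVP//B3LYP-D3(BJ)/def2-SVP in the gas phase was 14.8 kcal/mol too low.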